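`C[CH:4]=[N+:6]=[N-:3].C[C:5](C1CC1)=[S:9]`

Start with the ring of atoms in which the bonds change: at the saddle point of this step the reacting atoms form a ring of five, and you can name them in turn as C4, N6, N3, C5 and S9. Here is the step as drawn: `C[CH:4]=[N+:6]=[N-:3].C[C:5](C1CC1)=[S:9]>>C[C@H:4]1[N:6]=[N:3][C@@:5](C)(C2CC2)[S:9]1`. The step drawn here, read from left to right, is a 1,3-dipolar cycloaddition of a diazo compound to a thiocarbonyl group.

What are the two molecules? On the left stands `C[CH:4]=[N+:6]=[N-:3]`, the diazo partner. Its carbon C4 carries a methyl group and one hydrogen. C4 is doubly bonded to N6, which bears the formal positive charge, and N6 is doubly bonded to the end atom N3, which bears the formal negative charge. Beside it stands `C[C:5](C1CC1)=[S:9]`, the thiocarbonyl partner. Its carbon C5 is doubly bonded to S9 and carries a methyl group and a cyclopropyl group. That cyclopropyl group is a ring of three carbons, joined to C5 through one of them.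

Which bonds have to change? Two bonds form, C4-S9 and N3-C5. So the carbon end of the diazo partner goes to sulfur, and its end nitrogen goes to the thiocarbonyl carbon. No bond breaks outright as drawn. C4-N6 drops to a single bond, and S9-C5 drops to a single bond. N6-N3 is drawn double on both sides of the arrow.

And what do you get? The product is `C[C@H:4]1[N:6]=[N:3][C@@:5](C)(C2CC2)[S:9]1`, and you will find no formal charges left in it. C4 now holds its methyl group, its hydrogen, N6 and S9. C5 holds its methyl group, its cyclopropyl group, N3 and S9. Both carbons are drawn as stereocentres.

What sits on the reacting atoms, then? You have a methyl group on each of the two carbons, a hydrogen on C4 and the cyclopropyl group on C5. N6, N3 and S9 carry no group at all.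

How far have C4-S9 and N3-C5 come at the saddle point, and where does this step stand among its like?

Counted from the complex of the two partners, the energies are electronic, at B3LYP-D3(BJ)/def2-SVP in the gas phase; how far a bond has come is measured by the share made of its change in Wiberg bond order from end to end of the path. The barrier comes to 7.2 kcal/mol, the reaction energy to -22.9 kcal/mol. The saddle point has C4-S9 at 2.50 Å (bond order 0.31) and N3-C5 at 2.22 Å (bond order 0.31). At the saddle point the two forming bonds have come 31% of their way on the mean; its class, 49 steps computed alike, has a median of 31%, with eight of ten from 27% to 37%: this step lies inside that span. These steps split at their median reaction energy, -23.1 kcal/mol: the more downhill half has its saddle points at a median of 28%, the other half at 36%: in this class the bonds have come less far at the saddle points of the more downhill steps; this step is of the less downhill half. Its class beside two others computed alike, in the order of their median reaction energies; each gives that median and the median of how far the bonds have come at the saddle points: 342 steps of the kind an intramolecular Diels-Alder reaction: -36.4 kcal/mol, 35%; this step's own class, 49 steps: -23.1 kcal/mol, 31%; 58 steps of the kind a 1,3-dipolar cycloaddition of a diazo compound to a carbonyl group: -9.7 kcal/mol, 43%. On a next step of this step's class allow for 6 points to either side of the class's median: eight of ten or more of its steps lie within that; less far the more downhill that next step is. For steps of this kind the more reliable ωB97M-V/def2-TZVP puts the reaction energy about 8 kcal/mol lower than B3LYP-D3(BJ)/def2-SVP does, which would make it about -31 kcal/mol for this step. At ωB97M-V/def2-TZVP the median reaction energy for this step's class would be about -31 kcal/mol in place of -23.1 kcal/mol.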